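Let me begin with what the two paths share. Both start from the same pair of molecules: `C=CC(=[N+]=[N-])C(=O)OC` and `C#Cc1ccco1`. I label the reacting atoms right away. In `C=C[C:1](C(=O)OC)=[N+:2]=[N-:9]` the diazo unit runs C1, N2, N9. C1 carries the vinyl group and the ester group. N2 is the central nitrogen and N9 the terminal one. In `c1coc([C:4]#[CH:5])c1` the triple bond joins C4 and C5. C4 carries the furan ring, and C5 carries a hydrogen.

Whatever the orientation, the same five atoms close a ring: C1, N2, N9, C4 and C5. In both products C1-N2 drops to a single bond and C4-C5 drops to a double bond. C1 stays bonded to the vinyl and ester groups and becomes a ring carbon.

Now the fork. It lies in the pairing of the ends. One way is `C=C[C:1](C(=O)OC)=[N+:2]=[N-:9].c1coc([C:4]#[CH:5])c1>>C=C[C@@:1]1(C(=O)OC)[N:2]=[N:9][C:4](c2ccco2)=[CH:5]1`. Here C1-C5 forms and N9-C4 forms. The furan-bearing carbon C4 ends up bonded to N9, and I call this the substituted carbon at nitrogen path. The other way is `C=C[C:1](C(=O)OC)=[N+:2]=[N-:9].c1coc([C:4]#[CH:5])c1>>C=C[C@@:1]1(C(=O)OC)[N:2]=[N:9][CH:5]=[C:4]1c1ccco1`. Here C1-C4 forms and N9-C5 forms. The furan-bearing carbon C4 ends up bonded to C1, and I call this the substituted carbon at carbon path. Same atoms, two pairings.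

Both transition states hold the reacting atoms in a ring of five atoms, and in both the ester carbonyl group is s-trans to the reacting C1-N2 double bond. I need a yardstick for the new bonds, and I fix it now: by bond order is meant the Wiberg bond order in the IAO basis, at B3LYP-D3(BJ)/def2-SVP.

My questions are plain. How far has each new bond come at each transition state? How high is each barrier? What sets the two transition states apart?

I take the substituted carbon at nitrogen path now. At its saddle point, C1-C5 has made 31% of its change in bond order at the transition state of the substituted carbon at nitrogen path, and N9-C4 has made 27% of its change in bond order. For the pair, the two forming bonds have made 29% of their change in bond order on average.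

I move to the substituted carbon at carbon path and ask the same thing. At this saddle point, C1-C4 has made 24% of its change in bond order at the transition state of the substituted carbon at carbon path, and N9-C5 has made 34% of its change in bond order. For the pair, the two forming bonds have made 29% of their change in bond order on average.

That covers the bonds. I turn to the heights. The level is ωB97M-V/def2-TZVP//B3LYP-D3(BJ)/def2-SVP in the gas phase, the energies are given in electronic energy and a barrier is counted from the separated molecules, unless something else is named.

I put the two saddle points side by side, and from the substituted carbon at carbon path to the substituted carbon at nitrogen path the barrier in electronic energy above the separated molecules at ωB97M-V/def2-TZVP//B3LYP-D3(BJ)/def2-SVP in the gas phase goes down by 2.2 kcal/mol, from 20.1 kcal/mol to 17.9 kcal/mol. On the fork itself, the substituted carbon at nitrogen path is favoured over the substituted carbon at carbon path, of the paths computed.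

What sets the transition states apart? I take this one question at a time.

How much bond change has each transition state made overall? In the calculation, the mean share of their change in bond order that the two forming bonds have made at the transition state of the substituted carbon at carbon path, 29%, and that at the transition state of the substituted carbon at nitrogen path, 29%, are about the same. I leave that one as it stands.

Where on the path do the two saddle points lie? Here, the transition state is early in both paths.

How evenly do the two new bonds move within each transition state? I look at the synchronicity next, and the synchronicity at the transition state of the substituted carbon at nitrogen path, 0.93, is larger than that at the transition state of the substituted carbon at carbon path, 0.84.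

And what about the two products, with their different pairings? For these, the reaction energy in electronic energy between the separate, relaxed molecules of the two sides at ωB97M-V/def2-TZVP//B3LYP-D3(BJ)/def2-SVP in the gas phase on the substituted carbon at carbon path, -45.5 kcal/mol, and that on the substituted carbon at nitrogen path, -45.0 kcal/mol, are about the same.

One check remains, on the level used for the geometries, where the barrier in electronic energy above the separated molecules at B3LYP-D3(BJ)/def2-SVP in the gas phase on the substituted carbon at carbon path, 14.6 kcal/mol, and that on the substituted carbon at nitrogen path, 14.1 kcal/mol, are about the same.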